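The bromo member is drawn as `CCC[CH2:7][OH:9].C[C@@H](Br)[CH:8]=[O:5]>>CCC[CH:7]=[O:9].C[C@@H](Br)[CH2:8][OH:5]`, and the fluoro member as `CCC[CH2:7][OH:9].C[C@H](F)[CH:8]=[O:5]>>CCC[CH:7]=[O:9].C[C@H](F)[CH2:8][OH:5]`. The two reactions shown share their class: either one, taken from left to right as drawn, is an uncatalysed transfer of two hydrogens from an alcohol to a carbonyl group.

The alcohol on the left-hand side and the aldehyde on the right-hand side are common to both reactions: butanol goes in, butanal comes out. In the bromo member, butanol stands beside a three-carbon aldehyde with a bromine atom on its middle carbon, and the right-hand side holds, beside butanal, the three-carbon alcohol with bromine on that middle carbon. The fluoro member has the same two sides with a fluorine atom in place of the bromine atom. In both members, the right-hand side has H7-C8 and H9-O5 as new bonds, while H7-C7 and O9-H9 are gone. C7-O9, single on the left-hand side, is double on the right-hand side; C8-O5, double on the left-hand side, is single on the right-hand side. The one changed group is the halogen atom. It belongs to the molecule that holds C8 and O5, and C7 and O9 belong to the other molecule. On both sides of each reaction, the halogen atom is bonded to the carbon next to C8.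

The four reaction energies are electronic energies, computed for the gas phase; one definition serves both members: right-hand side less left-hand side, taken between the separate, relaxed molecules of the two sides; the structures of reactants and products were optimised once, at B3LYP-D3(BJ)/def2-SVP, and both levels use them; two reaction energies within 1.0 kcal/mol of each other are too close to call; otherwise the more negative one is named as the lower. At B3LYP/def2-SVP the reaction energy of the bromo member is -4.1 kcal/mol and that of the fluoro member -5.5 kcal/mol: the fluoro member is lower in reaction energy by 1.4 kcal/mol. At B3LYP-D3(BJ)/def2-SVP, -4.5 kcal/mol is computed as the reaction energy of the bromo member, -5.5 kcal/mol as that of the fluoro member, 1.0 kcal/mol from each other: no lower member is named. The difference, the fluoro member's reaction energy less the bromo member's, is what a formal exchange would cost or give: the fluoro member's reaction forwards together with the bromo member's backwards. From B3LYP/def2-SVP to B3LYP-D3(BJ)/def2-SVP, -0.4 kcal/mol is the shift of the bromo member's reaction energy and 0.0 kcal/mol that of the fluoro member's; the difference was -1.4 kcal/mol and becomes -1.0 kcal/mol: a change of 0.4 kcal/mol. From 225 reactions of this class 249 pairs were formed and counted: this change of level shifts a reaction energy by 0.6 kcal/mol and the difference within a pair by 0.2 kcal/mol, median sizes; in eight pairs out of ten the difference changes by at most 0.4 kcal/mol; 162 pairs can be ranked at B3LYP/def2-SVP, and at B3LYP-D3(BJ)/def2-SVP the ranking is unchanged in 152, reversed in none and lost, as too close, in 10; this pair is part of that count. If a further pair from the class is to be judged, take the difference as it stands at B3LYP/def2-SVP and use that value at B3LYP-D3(BJ)/def2-SVP: eight pairs out of ten stay within 0.4 kcal/mol; of the 162 ranked pairs the ranking survives in 152; for a single reaction energy the median shift is 0.6 kcal/mol, two times the difference's 0.2 kcal/mol or more; whether either level is right in itself, these counts do not say. Carried over unchanged, this pair's difference would be off by 0.4 kcal/mol, within the 0.4 kcal/mol allowed; and a ranking is possible at B3LYP/def2-SVP (the fluoro member lower) but not at B3LYP-D3(BJ)/def2-SVP.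

How often such an estimate holds was counted on some computed cases of the class; for further cases it may hold less often.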